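I start with the groups on the reacting atoms. The step as drawn: `CO[c:9]1nc[cH:6][n:4][n:1]1.FC(F)(F)c1ccc([C:3]#[CH:7])cc1>>CO[c:9]1nc[cH:6][c:3](-c2ccc(C(F)(F)F)cc2)[cH:7]1.[N:4]#[N:1]`. Partner A is `CO[c:9]1nc[cH:6][n:4][n:1]1`, which bears N1, N4, C6 and C9, and partner B is `[CH:7]#[C:3]c1ccc(C(F)(F)F)cc1`, which bears C3 and C7. C9 carries the methoxy group and stands between N1 and a second ring nitrogen. C6 carries one hydrogen and is bonded to N4, and N4 is bonded to N1. C7 is the alkyne end with a hydrogen. C3 carries the benzene ring, with the trifluoromethyl group para to the alkyne. Two bonds form, C9-C7 and C6-C3. Two bonds break, C9-N1 and N4-C6, and N1 and N4 leave as dinitrogen.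

As drawn, from left to right, this step is a Diels-Alder reaction of a triazine or pyridazine with an alkyne in which dinitrogen leaves in the same kinetic step. From the saddle point the path followed at this level leads down to the aromatic ring and dinitrogen and passes the bicyclic adduct's geometry without stopping at a minimum.

Now I have four bonds to follow. How long are they at the saddle point? Do the two breaking bonds move with the two forming ones? Which partner gives electrons, and what does bending each partner cost?

The saddle point shows lengths of 2.06 Å for C9-C7 and 2.18 Å for C6-C3 and 1.40 Å for C9-N1 and 1.39 Å for N4-C6 at the transition state. The two breaking bonds start from C9-N1 at 1.35 Å at the reactant end of the path and N4-C6 at 1.34 Å. The new bonds end at C9-C7 at 1.41 Å at the product end of the path and C6-C3 at 1.41 Å.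

How far has each bond come? The charges are IAO charges and the bond orders are of Wiberg's kind, in the IAO basis, at B3LYP-D3(BJ)/def2-SVP. C9-C7 has covered 30% of the way to its product bond order at the transition state, and C6-C3 has covered 25% of the way to its product bond order. On the breaking side, C9-N1 has covered 15% of the way to its product bond order, and N4-C6 has covered 15% of the way to its product bond order. In which order do they change? Along the path C9-C7 changes before C9-N1, and along the path N4-C6 and C9-N1 change together. Does the saddle point lie nearer the start or the end? The four forming and breaking bonds have made 21% of their change in bond order on average at the transition state, and the saddle point is early. The path runs in two stages through a single transition state, with no minimum between them.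

What moves in the imaginary mode? The saddle point has a single imaginary frequency of 539i cm-1. Of the stretching of the four forming and breaking bonds in the imaginary mode, C9-C7 makes up 54%, and of the stretching of the four forming and breaking bonds in the imaginary mode, C6-C3 makes up 43%.

Which way does charge go? Partner B has given up 0.03 e of charge at the transition state, and partner A has taken up 0.03 e of charge at the transition state.

Now I turn to energies. The setting, unless another is named: electronic energy, ωB97M-V/def2-TZVP//B3LYP-D3(BJ)/def2-SVP, the gas phase, with a barrier measured from the complex of the two partners. What does the bending cost? The electronic distortion energy of partner A at B3LYP-D3(BJ)/def2-SVP in the gas phase, 25.7 kcal/mol, is larger than that of partner B, 14.5 kcal/mol. Against that stands an electronic interaction energy of -16.4 kcal/mol between the two distorted partners at the transition state at B3LYP-D3(BJ)/def2-SVP in the gas phase.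

How high is the climb? The calculation gives a 32.5 kcal/mol barrier above the complex of the two partners, in electronic energy at ωB97M-V/def2-TZVP//B3LYP-D3(BJ)/def2-SVP in the gas phase. Where does the step end? It ends with a reaction energy that comes to -96.5 kcal/mol between the minima at the two ends of the path, in electronic energy at ωB97M-V/def2-TZVP//B3LYP-D3(BJ)/def2-SVP in the gas phase.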